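Which groups sit on the reacting atoms of `Clc1ccc([CH:5]=[N+:9]=[N-:1])cc1.C1COC([C:6]#[CH:4])O1>>Clc1ccc([C@H:5]2[N:9]=[N:1][CH:4]=[C:6]2C2OCCO2)cc1`? C5 carries one hydrogen and a phenyl ring with chlorine para to it, and it is double-bonded to N9, which is bonded in turn to the terminal N1. C4 is the alkyne carbon with a hydrogen. C6 is the other alkyne carbon, and it bears a carbon that links the two oxygen atoms of a saturated ring. That ring has five atoms as drawn.

As drawn, from left to right, this step is a 1,3-dipolar cycloaddition of a diazo compound to an alkyne.

Which bonds change as drawn? C5-C6 forms and N1-C4 forms, C4-C6 drops from a triple to a double bond, and C5-N9 drops to a single bond. The new ring holds C5, N9, N1, C4 and C6.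

What would one expect from these structures? The forecaster reasoned that the aryl group would let the carbon end of the dipole act as a good nucleophile. The forecaster judged the alkyne to be close to a plain terminal alkyne. The forecaster expected a barrier above that of a strongly activated acceptor alkyne and below that of an alkyl alkyne. The forecaster reasoned that two strong sigma bonds would replace a carbon-carbon pi bond and the weak pi system of the dipole. It expected an exothermic step.

How high is the climb? Unless something else is named, barriers are counted from the complex of the two partners and given in electronic energy, in the gas phase, at ωB97M-V/def2-TZVP//B3LYP-D3(BJ)/def2-SVP. The calculation finds a 17.9 kcal/mol barrier in electronic energy above the complex of the two partners at ωB97M-V/def2-TZVP//B3LYP-D3(BJ)/def2-SVP in the gas phase. On the height of this saddle point, the blind forecast of 18.0 kcal/mol for the barrier in electronic energy above the complex of the two partners at ωB97M-V/def2-TZVP//B3LYP-D3(BJ)/def2-SVP in the gas phase proved 0.1 kcal/mol too high, which counts as a hit.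

What does that number become in the other kinds of energy? With the motion of the nuclei in the count, the saddle point stands at an 18.1 kcal/mol barrier in electronic energy with zero-point energy above the complex of the two partners at ωB97M-V/def2-TZVP//B3LYP-D3(BJ)/def2-SVP in the gas phase. The enthalpy of activation is the heat taken up at constant pressure in going from the complex to the saddle point, with the zero-point and thermal energy of the molecule included. That quantity comes out as a 17.1 kcal/mol barrier in enthalpy above the complex of the two partners at ωB97M-V/def2-TZVP//B3LYP-D3(BJ)/def2-SVP in the gas phase. Next comes a 20.8 kcal/mol barrier in free energy (harmonic, 1 atm) above the complex of the two partners at ωB97M-V/def2-TZVP//B3LYP-D3(BJ)/def2-SVP in the gas phase. A separate handling of the low modes brings a 19.7 kcal/mol barrier in free energy (low modes after Grimme, 1 atm) above the complex of the two partners at ωB97M-V/def2-TZVP//B3LYP-D3(BJ)/def2-SVP in the gas phase.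

What does the standard state do? Under the other standard state, the harmonic route reaches a 20.8 kcal/mol barrier in free energy (harmonic, 1 M) above the complex of the two partners at ωB97M-V/def2-TZVP//B3LYP-D3(BJ)/def2-SVP in the gas phase. The low-mode route reaches a 19.7 kcal/mol barrier in free energy (low modes after Grimme, 1 M) above the complex of the two partners at ωB97M-V/def2-TZVP//B3LYP-D3(BJ)/def2-SVP in the gas phase.

Where does the step lead? The path shows a reaction energy of -45.9 kcal/mol in electronic energy between the minima at the two ends of the path at B3LYP-D3(BJ)/def2-SVP in the gas phase. The step has a reaction energy of -50.8 kcal/mol in electronic energy between the minima at the two ends of the path at ωB97M-V/def2-TZVP//B3LYP-D3(BJ)/def2-SVP in the gas phase. The blind forecast of -42.0 kcal/mol for the reaction energy in electronic energy between the minima at the two ends of the path at ωB97M-V/def2-TZVP//B3LYP-D3(BJ)/def2-SVP in the gas phase proved 8.8 kcal/mol too high.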